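Which number is "the barrier" of a step, when one saddle point gets quoted with several?

Let us take one real case and begin with the molecules. Here is the reaction as drawn: `C[C:9]1=[N+:2]([O-:1])CCC1.C[C:6]#[C:7]CC#N>>C[C@@:9]12CCC[N:2]1[O:1][C:7](CC#N)=[C:6]2C`. On the left, C9 carries a methyl group and is doubly bonded to N2, which carries O1; N2 bears the positive formal charge and O1 the negative one. C9 and N2 both belong to a five-membered ring. In the partner, a triple bond joins C6 and C7; C6 carries a methyl group, and C7 carries a methylene that bears the cyano group.

The step drawn here, read from left to right, is a 1,3-dipolar cycloaddition of a nitrone to an alkyne.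

Two bonds form, C9-C6 and O1-C7, while C9-N2 drops to a single bond and C6-C7 drops to a double bond. The new ring on the right holds C9, N2, O1, C7 and C6.

So far the drawing has told us what changes, and it carries no energy. How high does the saddle point stand above the two starting molecules? How far does that height move when the same geometries go to other levels of theory? And where does the step end?

Take the terms of the first answer. Unless something else is named, barriers are counted from the separated molecules and given in electronic energy, in the gas phase, at ωB97M-V/def2-TZVP//B3LYP-D3(BJ)/def2-SVP. For this saddle point, the calculation arrives at a barrier of 12.9 kcal/mol at ωB97M-V/def2-TZVP//B3LYP-D3(BJ)/def2-SVP in the gas phase, in electronic energy, above the separated molecules.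

Now hold the geometries fixed and change only the method that prices them. On the geometries optimised at B3LYP-D3(BJ)/def2-SVP, the saddle point's and those of the minima on both sides, the barrier in electronic energy above the separated molecules in the gas phase comes to 8.5 kcal/mol at B3LYP-D3(BJ)/def2-SVP, 18.1 kcal/mol at B3LYP/6-31G(d), 12.6 kcal/mol at M06-2X/6-311+G(d,p) and 12.9 kcal/mol at ωB97M-V/def2-TZVP.

Next, take the geometry's own level as the reference for each of the others. In electronic energy in the gas phase, the change from B3LYP-D3(BJ)/def2-SVP to B3LYP/6-31G(d)//B3LYP-D3(BJ)/def2-SVP raises the barrier, counted from the separated molecules, by 9.6 kcal/mol. In electronic energy in the gas phase, the change from B3LYP-D3(BJ)/def2-SVP to M06-2X/6-311+G(d,p)//B3LYP-D3(BJ)/def2-SVP raises the barrier, counted from the separated molecules, by 4.1 kcal/mol.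

Every one of those figures belongs to the same arrangement of atoms, and that is your answer for this step: each barrier is quoted together with its level.

That leaves the end of the path, at the ring on the right. The step shows a reaction energy of -31.4 kcal/mol at B3LYP-D3(BJ)/def2-SVP in the gas phase, in electronic energy, between the minima at the two ends of the path. It has a reaction energy of -36.2 kcal/mol at ωB97M-V/def2-TZVP//B3LYP-D3(BJ)/def2-SVP in the gas phase, in electronic energy, between the minima at the two ends of the path.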